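The question is which bonds, between which labelled atoms, have to be broken and made to take the bridged ketone to the diene and carbon monoxide in `C[C:6]1=[C:2](c2cccc(F)c2)[C@@H:9]2CC[C@H:8]1[C:1]2=[O:7]>>C[C:6]1=[CH:8]CC[CH:9]=[C:2]1c1cccc(F)c1.[C-:1]#[O+:7]`. The step drawn here, read from left to right, is a cheletropic loss of carbon monoxide from a cyclic ketone to a diene.

C9-C1 and C8-C1 are the two bonds that break, and every other change is a change of order between atoms already joined. The reactant is a bicyclic ketone with seven ring carbons. C8 and C9 are its bridgeheads, each bearing one hydrogen, and both are stereocentres as drawn. Three bridges link them: C1 alone, which carries O7 as the ketone oxygen; C2 and C6, joined by a double bond; and two methylene groups. C8 is bonded to C6 and C1, while C9 is bonded to C2 and C1. C2 bears a phenyl ring with a fluorine meta to the point of attachment, and C6 bears a methyl group. Leaving C1 aside, C2, C6, C8, the two methylene carbons and C9 make up a six-membered ring.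

In the product diene this six-membered ring stands alone, free of any bridge and of any stereocentre. C9-C2 rises to a double bond, C6-C8 rises to a double bond, and C2-C6 drops to a single bond between them. C8 and C9 each bear one hydrogen, and the aryl and methyl groups stay on C2 and C6. C1 and O7 form the second product, carbon monoxide, in which C1-O7 is a triple bond with a formal negative charge on C1 and a formal positive charge on O7.

Counted from the reactant at its lowest located minimum; in this class one molecule passes through the saddle point; all at B3LYP-D3(BJ)/def2-SVP in the gas phase, the geometries and harmonic frequencies too. Added here is the change in zero-point energy, the energy that a molecule's vibrations keep even at absolute zero. In electronic energy 36.5 kcal/mol, with zero-point energy 33.8 kcal/mol: this reaction's correction comes to -2.7 kcal/mol. Over 383 counted reactions of the class: a median of -2.5 kcal/mol, -2.8 kcal/mol to -2.3 kcal/mol for four in five. Among these reactions a correction of -2.5 kcal/mol brought the electronic barrier to the one with zero-point energy, within a margin of 0.3 kcal/mol, in at least four cases in five. Here: 34.0 kcal/mol with the median correction, 33.8 kcal/mol by the calculation: 0.2 kcal/mol apart, inside the margin.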